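The bonds to make and break in `CC(=O)OC[C@:1]1(c2ccccc2)[CH2:9][C:8](=O)[O:7]1>>CC(=O)OC[C:1](c1ccccc1)=[CH2:9].O=[C:8]=[O:7]` are four: C9-C8 breaks, C1-O7 breaks, C9-C1 rises to a double bond, and O7-C8 rises to a double bond. Every bond of the ring changes, and nothing new links two atoms that were apart at the start.

The starting material `CC(=O)OC[C@:1]1(c2ccccc2)[CH2:9][C:8](=O)[O:7]1` is a four-membered lactone. Walk round it: C1 is bonded to O7, O7 to C8, C8 to C9, and C9 back to C1. C8 is the carbonyl carbon, and its second oxygen is no ring member. C9 is a plain methylene with two hydrogens. C1 carries no hydrogen: it holds a phenyl ring and an acetoxymethyl arm besides its two ring bonds, and it is the one stereocentre in the molecule.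

Now read across the arrow. If C9-C8 breaks and C1-O7 breaks, the ring has become two molecules. C8 leaves with O7 and the carbonyl oxygen as `O=C=O`, plain carbon dioxide. C1 and C9 stay joined and become the alkene `[CH2:9]=[C:1](COC(C)=O)c1ccccc1`, with C9 now a terminal methylene and both the phenyl ring and the acetoxymethyl arm on C1. The stereocentre at C1 is gone in that alkene. The acetate ester at the end of the arm keeps all its bonds through this step, and so does the phenyl ring. For a synthetic chemist this is a decarboxylation: a lactone gives up carbon dioxide and leaves an alkene behind. Count the bonds: two single bonds are lost, and two other single bonds become double bonds. What does that cost?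

Each number in a solvent rests on single points at the gas-phase geometries, in electronic energy at B3LYP-D3(BJ)/def2-SVP, and is set against the gas phase; the barrier is counted from the minimum at the reactant end of the path; up to 0.5 kcal/mol counts as about the same. In the calculation this lactone comes apart over a barrier of 33.5 kcal/mol in the gas phase. In acetonitrile the conductor-like model lowers the barrier by 4.0 kcal/mol and SMD lowers it by 3.3 kcal/mol. In toluene the conductor-like model lowers the barrier by 2.1 kcal/mol and SMD lowers it by 1.6 kcal/mol. In the conductor-like model the barrier comes out 1.9 kcal/mol lower in acetonitrile than in toluene. By charge is meant the IAO charge. The labelled atoms are C1, the ring carbon bearing the phenyl ring; C9, the ring methylene; C8, the carbonyl carbon; and O7, the ring oxygen; at them C9-C8 breaks, C1-O7 breaks, C9-C1 rises to a double bond and O7-C8 rises to a double bond. Signs aside, the labelled atoms bear 0.26 e more charge at the transition state than at the reactant end of the path. In every 100 steps computed alike whose labelled atoms bear over 0.10 e more charge, signs aside, at the transition state, acetonitrile in the conductor-like model lowers the barrier in 62, raises it in 17 and leaves it about the same in 21: this step belongs to the 62 with the lower barrier; in SMD acetonitrile lowers this step's barrier.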